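Start with what sits where. In `O=[C:8]=[C:1](C(F)(F)F)C(F)(F)F` the carbon C1 carries two trifluoromethyl groups and is double-bonded to C8, and C8 carries one oxygen, also by a double bond. The other molecule, `[CH:7]#[CH:3]`, has one hydrogen on each of C3 and C7, and those two carbons are triply bonded to each other. The two ends of that molecule are alike as drawn, and the labels alone tell them apart. The step as drawn is `O=[C:8]=[C:1](C(F)(F)F)C(F)(F)F.[CH:7]#[CH:3]>>O=[C:8]1[C:1](C(F)(F)F)(C(F)(F)F)[CH:3]=[CH:7]1`. The step drawn here, read from left to right, is a [2+2] cycloaddition of a ketene with an alkyne to a cyclobutenone.

Four carbons take part directly: C1, C8, C3 and C7. Every fluorine sits one carbon away from C1, and none stands on any of these four. Four bonds change, and two of them are new. C1-C3 forms, joining the carbon with the two trifluoromethyl groups to one end of the alkyne. C8-C7 forms, joining the carbon that carries the oxygen to the other end. C1-C8 drops to a single bond. C7-C3, drawn triple in the alkyne, is drawn double in the product. The carbon-oxygen bond at C8 is drawn double on both sides, and both carbon-hydrogen bonds stay as they are.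

New in the product is a four-membered carbon ring, running from C8 to C1 to C3 to C7 and back to C8. C1 now bears four carbon neighbours: C8, C3 and the two trifluoromethyl carbons. C8 is the ring's carbonyl carbon, with C1 and C7 as neighbours. C3 and C7 keep their hydrogens and form the ring's one carbon-carbon double bond.

Counted from the separated molecules: electronic energies, gas phase, geometries from B3LYP-D3(BJ)/def2-SVP throughout. This step's barrier is 33.3 kcal/mol at M06-2X/def2-TZVP and 32.5 kcal/mol at ωB97M-V/def2-TZVP: it moves by -0.8 kcal/mol. The class's own record, 33 steps computed alike: a median move of -0.8 kcal/mol, eight of ten from -1.4 kcal/mol to +0.3 kcal/mol: this step lies inside that span. Add the class's median to a barrier at M06-2X/def2-TZVP: in eight of ten or more of these steps the sum lay within 1.1 kcal/mol of the barrier at ωB97M-V/def2-TZVP; on a next step of the class allow for as much. For this step too the sum came within the allowance: 32.5 kcal/mol, 0.0 kcal/mol from its barrier at ωB97M-V/def2-TZVP; with nothing added the two barriers lie 0.8 kcal/mol apart; this step is one of the 33 steps counted.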